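The question is how high the barrier of the fragmentation `N[N:3](N)[CH2:8][CH2:6][CH:4]=O>>[CH2:6]=[CH2:8].N[N:3](N)[CH:4]=O` lies and what its transition state looks like.

The forecaster saw the drawn structures, the bonds that change, the level and the medium, and it saw no number of the calculation. Anyone can read the connections off the drawing: in `N[N:3](N)[CH2:8][CH2:6][CH:4]=O`, N3 bears two amino groups and is bonded to C8, C8 to C6, and C6 to the carbonyl carbon C4. On the other side stand `[CH2:6]=[CH2:8]`, built from C6 and C8, and `N[N:3](N)[CH:4]=O`, in which N3 is bonded to C4. Thus N3-C4 forms, C6-C4 and C8-N3 break, and C8-C6 rises to a double bond. The amino groups on N3 and the oxygen on C4 reappear unchanged in the second product, so they stand outside the bonds that change. The reacting atoms N3, C4, C6 and C8 form a ring of four atoms at the transition state.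

The forecaster reasoned that a four-center shift should be costly because the orbitals would overlap poorly in the cycle and two strong bonds would have to go in one motion. It thought that the lone pair on N3 would help, since the amino groups should push electron density further and C4 should accept a nucleophile readily. The forecaster expected the released ethylene to pull the barrier down somewhat. It concluded that the barrier should stay under the cost of homolysis. For the geometry, the forecaster expected both breaking bonds to be stretched and still present. It judged that C8-N3 should stay a little shorter than C6-C4 because the nitrogen-carbon bond would start out shorter. The forecaster pictured N3-C4 developing ahead of the cleavages with those standing roughly midway, and it concluded that the transition state would be central.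

The answer now takes the path, the lengths, the progress of each bond, the charges and, at the end, the energies. The path has a single stage.

The carbon-carbon bond to the carbonyl group comes next: the optimised structures have C6-C4 at 1.51 Å at the reactant end of the path and C6-C4 at 2.06 Å at the transition state. The forecast of 2.05 Å for C6-C4 is 0.01 Å shorter than the calculated value and counts as a hit. Likewise, the bond from the nitrogen to the methylene end appears as C8-N3 at 1.46 Å at the reactant end of the path and C8-N3 at 1.93 Å at the transition state. The forecast of 2.00 Å for C8-N3 is 0.07 Å longer than the calculated value and counts as a hit. On the forming side, the computed structures carry N3-C4 at 1.58 Å and N3-C4 at 1.37 Å at the product end of the path.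

How far have the bonds come? For that question, the bond orders are of Wiberg's kind, in the IAO basis and the charges are IAO charges, at B3LYP-D3(BJ)/def2-SVP. Bond by bond, the structure has N3-C4 with a bond order of 0.78 at the transition state, C6-C4 with a bond order of 0.41 and C8-N3 with a bond order of 0.45. The pair of carbons bound for ethylene stands at C8-C6 with a bond order of 1.35. The bond order of C6-C4 at the transition state, 0.41, and that of C8-N3, 0.45, are about the same, and along the path C6-C4 and C8-N3 change together. N3-C4 stands at 64% of its change in bond order at the transition state, C6-C4 stands at 59% of its change in bond order and C8-N3 stands at 55% of its change in bond order. The three forming and breaking bonds have made 59% of their change in bond order on average, with a synchronicity of 0.96 at the transition state. The blind forecast that the transition state would be central holds: the saddle point is central.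

Where does the charge go? The methylene carbon next to the carbonyl group shows a charge of -0.30 e on C6 at the reactant end of the path and a charge of -0.43 e on C6 at the transition state. The nitrogen shows a charge of -0.07 e on N3 at the reactant end of the path and a charge of 0.01 e on N3 at the transition state.

The energies close the answer. For these, unless something else is named, an energy here is an electronic energy at M06-2X/def2-TZVP on geometries from B3LYP-D3(BJ)/def2-SVP in the gas phase, and a barrier is counted from the minimum at the reactant end of the path. For the overall balance of the step, the calculation arrives at a reaction energy in electronic energy between the minima at the two ends of the path at M06-2X/def2-TZVP//B3LYP-D3(BJ)/def2-SVP in the gas phase that comes to 4.8 kcal/mol. The climb is the remaining item: on the geometries optimised at B3LYP-D3(BJ)/def2-SVP, the saddle point's and those of the minima on both sides, the barrier in electronic energy above the minimum at the reactant end of the path in the gas phase comes to 56.4 kcal/mol at B3LYP-D3(BJ)/def2-SVP, 60.0 kcal/mol at ωB97M-V/def2-TZVP and 60.1 kcal/mol at M06-2X/def2-TZVP. The blind forecast of 46.0 kcal/mol for the barrier in electronic energy above the minimum at the reactant end of the path at M06-2X/def2-TZVP//B3LYP-D3(BJ)/def2-SVP in the gas phase lies 14.1 kcal/mol under the calculated value.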